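A student asks: when the formyl group on this five-membered ring moves to a neighbouring ring carbon, which neighbour does it go to?

Start with what the two paths share. Both begin from `COC(=O)C[C:1]1=[CH:2][CH:6]=[CH:9][C@:3]1(C)[CH:7]=O`. In this ring C3 is the saturated carbon, and it carries a methyl group and the formyl group, whose carbon is C7. Walk round the ring from C3 and you meet C1, C2, C6 and C9, then C3 again. Double bonds are drawn at C1-C2 and C6-C9. C1 also carries a side chain, a methylene leading to the methyl ester. On each path C7-C3 breaks and one new bond from C7 forms, with one bond broken and one made. The methyl group stays on C3 and the side chain stays on C1. The ring keeps its five atoms and its two double bonds, which only change places.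

The fork lies in the two ring neighbours of C3, which are C1 and C9. Here is the shift onto the substituted carbon: `COC(=O)C[C:1]1=[CH:2][CH:6]=[CH:9][C@:3]1(C)[CH:7]=O>>COC(=O)C[C@@:1]1([CH:7]=O)[CH:2]=[CH:6][CH:9]=[C:3]1C`. On this path C7-C1 forms, and C1 ends up holding the side chain and the formyl group at once. C3-C9 and C2-C6 each rise to a double bond, while C1-C2 and C6-C9 each drop to a single bond.

Here is the shift away from the group: `COC(=O)C[C:1]1=[CH:2][CH:6]=[CH:9][C@:3]1(C)[CH:7]=O>>COC(=O)C[C:1]1=[C:3](C)[C@@H:9]([CH:7]=O)[CH:6]=[CH:2]1`. On this path C7-C9 forms, and C9 ends up holding a hydrogen and the formyl group. C3-C1 and C6-C2 each rise to a double bond, while C9-C6 and C2-C1 each drop to a single bond.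

Before we follow them, one definition: by bond order is meant the Wiberg bond order in the IAO basis, at B3LYP-D3(BJ)/def2-SVP. Now the open questions. How far has each new bond come at its transition state? What barrier does each path have? Can the two paths be told apart at all?

Take the new bond on the shift onto the substituted carbon. C7-C1 has made 45% of its change in bond order at the transition state of the shift onto the substituted carbon path. Now turn to the new bond on the shift away from the group. C7-C9 has made 49% of its change in bond order at the transition state of the shift away from the group path.

Next come the energies, and one convention covers them: barriers are counted from the reactant at its lowest located minimum; unless something else is named they are given in electronic energy, in the gas phase, at ωB97M-V/def2-TZVP//B3LYP-D3(BJ)/def2-SVP. Both paths set out from the same reactant, and each has its own barrier. The barrier in electronic energy above the reactant at its lowest located minimum at ωB97M-V/def2-TZVP//B3LYP-D3(BJ)/def2-SVP in the gas phase on the shift away from the group path, 15.1 kcal/mol, and that on the shift onto the substituted carbon path, 14.1 kcal/mol, are about the same. Set side by side as a gap, the barrier in electronic energy above the reactant at its lowest located minimum at ωB97M-V/def2-TZVP//B3LYP-D3(BJ)/def2-SVP in the gas phase of the shift onto the substituted carbon path and that of the shift away from the group path lie 0.9 kcal/mol apart, which counts as about the same. This brings us to the student's question: the shift onto the substituted carbon path and the shift away from the group path lie too close to name a winner.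

What, then, sets the two transition states apart? Begin with the bonds that form and break on each path. The two paths are about the same in the mean share of their change in bond order that the two forming and breaking bonds have made, the share of its change in bond order that C7-C3 has made and the synchronicity, all at the transition state.

On the shift away from the group, which has come further at the saddle point, the bond that breaks or the bond that forms? At the transition state of the shift away from the group path, C7-C3 and C7-C9 are about equally far along.

And where does each saddle point stand between the two ends of its path? The transition state is central in both paths.

Now look at the two products, `COC(=O)C[C@@:1]1([CH:7]=O)[CH:2]=[CH:6][CH:9]=[C:3]1C` and `COC(=O)C[C:1]1=[C:3](C)[C@@H:9]([CH:7]=O)[CH:6]=[CH:2]1`. Each is again a five-membered ring with one saturated carbon carrying the formyl group, C1 in the one and C9 in the other. How do their energies compare with the starting structure? The reaction energy in electronic energy between the separate, relaxed molecules of the two sides at ωB97M-V/def2-TZVP//B3LYP-D3(BJ)/def2-SVP in the gas phase on the shift away from the group path, 0.2 kcal/mol, and that on the shift onto the substituted carbon path, -0.8 kcal/mol, are about the same.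

The same two barriers can also be read at the level used for the geometries. The barrier in electronic energy above the reactant at its lowest located minimum at B3LYP-D3(BJ)/def2-SVP in the gas phase on the shift away from the group path, 14.6 kcal/mol, and that on the shift onto the substituted carbon path, 14.5 kcal/mol, are about the same.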